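`Fc1ccc([C:9]#[N+:6][O-:2])cc1.C1CC1[C:7]#[CH:4]>>Fc1ccc(-[c:9]2[n:6][o:2][cH:4][c:7]2C2CC2)cc1`

`Fc1ccc([C:9]#[N+:6][O-:2])cc1.C[C:7]#[CH:4]>>C[c:7]1[c:9](-c2ccc(F)cc2)[n:6][o:2][cH:4]1`

Each of the two reactions drawn here, read from left to right, is a 1,3-dipolar cycloaddition of a nitrile oxide to an alkyne.

The single change between the two structures is the group on C7: a cyclopropyl ring in the cyclopropyl member, a methyl group in the methyl member. The nitrile oxide is the same molecule in both reactions. Its benzene ring carries fluorine para to C9; C9 is triply bonded to N6, which bears the positive formal charge, and N6 is bonded to O2, which bears the negative one. The other partner is a terminal alkyne, with C7 triply bonded to C4 and a hydrogen on C4: ethynylcyclopropane in the cyclopropyl member, propyne in the methyl member. In both reactions two bonds form, C9-C7 and O2-C4, and no bond breaks outright. C9-N6 and C7-C4, drawn triple in the reactants, stand in the product as bonds of a new ring. The group that is changed sits directly on a reacting atom: C7 is one end of the new bond C9-C7. Each product is an isoxazole, a five-membered ring running through O2, N6, C9, C7 and C4, with the fluorophenyl ring on C9, the cyclopropyl or methyl group on C7 and hydrogen on C4.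

Every barrier below is computed at B3LYP-D3(BJ)/def2-SVP in the gas phase; the zero of both barriers is the separated molecules; which barrier is the lower is said only for gaps over 1.0 kcal/mol; one set of geometries, from B3LYP-D3(BJ)/def2-SVP, serves both kinds of energy, and the harmonic frequencies come from there too; zero-point-corrected means that the zero-point energy of the harmonic vibrations is added to the electronic energy. For the cyclopropyl member the barrier in electronic energy is 11.8 kcal/mol, for the methyl member it is 13.0 kcal/mol: the cyclopropyl member has the lower barrier, by 1.2 kcal/mol. The cyclopropyl member comes to a barrier of 12.5 kcal/mol in the zero-point-corrected energy, the methyl member to one of 13.8 kcal/mol: the two lie 1.3 kcal/mol apart, and the cyclopropyl member has the lower barrier. The barriers move by +0.7 kcal/mol for the cyclopropyl member and by +0.8 kcal/mol for the methyl member between electronic energy and the zero-point-corrected energy; the gap, the methyl member's barrier less the cyclopropyl member's, goes from +1.2 kcal/mol to +1.3 kcal/mol: a move of 0.1 kcal/mol. With 101 pairs of 82 reactions of this class counted, the same change of the kind of energy moves a barrier by 0.6 kcal/mol in the median and a pair's gap by 0.2 kcal/mol, sizes without sign; eight of ten gaps move by 0.4 kcal/mol or less; among the 51 pairs with a called gap in electronic energy the order is the same in the zero-point-corrected energy for 49, the other way round for none and too close to call for 2; the count takes in this pair too. As for a further pair of this class, the gap in the zero-point-corrected energy is usually found within 0.4 kcal/mol of the gap in electronic energy; a single barrier is another matter: its median move, 0.6 kcal/mol, is at least twice the gap's, 0.2 kcal/mol; what is counted is what the change of the kind of energy does to a pair's gap, not the error of the harmonic treatment. For this pair the gap's move is 0.1 kcal/mol: within the 0.4 kcal/mol that covers eight cases of ten; the cyclopropyl member has the lower barrier in electronic energy and in the zero-point-corrected energy alike: the order holds.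

How often such an estimate holds was counted on some computed cases of the class; for further cases it may hold less often.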